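Which bonds have to be made and which broken to turn the two molecules on the left of `C[N+:5](=[CH2:4])[N-:9]C(=O)C(F)(F)F.CC(=O)[C:6](C)=[CH2:2]>>CC(=O)[C@@:6]1(C)[CH2:4][N:5](C)[N:9](C(=O)C(F)(F)F)[CH2:2]1` into the one molecule on the right, and what stands at the reacting atoms?

The step drawn here, read from left to right, is a 1,3-dipolar cycloaddition of an azomethine imine to an alkene.

Two bonds have to be made, C4-C6 and N9-C2, and each joins an atom of the dipole to an atom of the alkene. The drawing shows no bond that breaks outright. Two double bonds each lose one of their two bonds instead: C4-N5 drops to a single bond, and C6-C2 drops to a single bond.

In the azomethine imine `[CH2:4]=[N+:5](C)[N-:9]C(=O)C(F)(F)F`, C4 is a methylene end, N5 carries the formal positive charge and a methyl group, and N9 carries the formal negative charge and the trifluoroacetyl group. In the alkene `[CH2:2]=[C:6](C)C(C)=O`, C2 is the second methylene end, and C6 bears a methyl group and the acetyl group.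

The product `CC(=O)[C@@:6]1(C)[CH2:4][N:5](C)[N:9](C(=O)C(F)(F)F)[CH2:2]1` is a neutral molecule with a five-membered ring, made up of C6, C4, N5, N9 and C2, in that sequence. Every atom of both reactants reappears in it, and the drawing has no by-product. C2, C4 and C6 are each doubly bonded on the left and carry only single bonds on the right. C6 is now a ring carbon with four carbon neighbours, and it is a stereocentre, drawn in one configuration.

In this class two molecules become one; for both reaction energies the reactant side's energy is taken off the product side's: a difference between the separate, relaxed molecules of the two sides; a single level serves throughout, B3LYP-D3(BJ)/def2-SVP in the gas phase, for geometries and harmonic frequencies too; each species counts as an ideal gas at 1 atm, 298.15 K. The correction of this step is +19.4 kcal/mol: its reaction energy is -41.6 kcal/mol in electronic energy and -22.2 kcal/mol in free energy. By itself the entropy term is +16.0 kcal/mol: of two molecules' translation and rotation only one molecule's is left in the product; beside the entropy term stands +3.4 kcal/mol of zero-point energy and thermal enthalpy. Across all classes, over 22,021 computed steps in which two molecules become one (none larger than 28 non-hydrogen atoms), the corrections centre on a median of +18.1 kcal/mol, with four in five between +16.1 kcal/mol and +19.7 kcal/mol; for a step whose class is not counted, that gives: electronic reaction energy plus 18.1 kcal/mol, margin 2.0 kcal/mol. The margin is too narrow for some kinds of joining, though, whose correction is only about 15 kcal/mol. In this class by itself 238 steps are counted: a median correction of +18.7 kcal/mol, with four in five from +17.7 kcal/mol to +19.7 kcal/mol; the step told here stands inside that range. To estimate the reaction energy in free energy of a further step of this class, add 18.7 kcal/mol to its electronic reaction energy and allow 1.0 kcal/mol, that range's farthest reach from its median; it is the correction's spread that the margin measures: how accurate the reaction energy is at this level is another matter. Here the rule by the count of molecules yields -23.5 kcal/mol and the calculation -22.2 kcal/mol: a gap of 1.3 kcal/mol, inside that rule's margin of 2.0 kcal/mol. With the class's median instead, -41.6 kcal/mol plus 18.7 kcal/mol makes -22.9 kcal/mol, 0.7 kcal/mol away from the computed -22.2 kcal/mol, inside the class's margin of 1.0 kcal/mol; the nearer estimate is the class's.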